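`FC(F)(F)[C:1]#[N+:6][O-:3].CSC1=CC(=O)[CH:2]=[CH:4]C1=O`

A trifluoromethyl group stands on C1 of `[O-:3][N+:6]#[C:1]C(F)(F)F`. C1 is drawn with a triple bond to N6, and N6 carries O3; the drawing puts a positive formal charge on N6 and a negative one on O3. The other molecule, `CSC1=CC(=O)[CH:2]=[CH:4]C1=O`, is a six-membered ring with two carbonyl groups. C2 and C4 are the ring carbons joined by the double bond that reacts. Each of them bears one hydrogen, and each has a ring carbonyl group as its neighbour. The methylthio group stands on a ring carbon bonded to the carbonyl carbon next to C4; the carbonyl carbon next to C2 is bonded to a ring carbon with a hydrogen.

Trust the drawing for the connections and for nothing further. As drawn, the step is `FC(F)(F)[C:1]#[N+:6][O-:3].CSC1=CC(=O)[CH:2]=[CH:4]C1=O>>CSC1=CC(=O)[C@@H:2]2[C:1](C(F)(F)F)=[N:6][O:3][C@@H:4]2C1=O`. The step drawn here, read from left to right, is a 1,3-dipolar cycloaddition of a nitrile oxide to an alkene. C1-C2 forms and O3-C4 forms. C2-C4 drops to a single bond. C1-N6, triple on the left, is drawn double on the right, and the formal charges on N6 and O3 are gone. The right-hand structure holds a new five-membered ring joined to the old six-membered one. The drawing gives two ends and no heights, so each claim from here on has to come from the calculation.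

Its terms come now, stated once. The level is B3LYP-D3(BJ)/def2-SVP in the gas phase, the energies are given in electronic energy and a barrier is counted from the complex of the two partners, unless something else is named. The bond orders are of Wiberg's kind, in the IAO basis and the charges are IAO charges. The path runs in one stage.

Where does the transition state lie? The transition state lies at 33% of the stretch of the path in which the bonds change. A place on the path is one thing and the bonds are another: how far have the two forming ones come there? The two forming bonds have made 27% of their change in bond order at the transition state, on average: by that measure (under 40% early, over 60% late) it is early; where it lies on the way, in per cent of the stretch, is another measure.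

A position gives no height, and a sceptic asks for the height. How high is that saddle point? The climb comes out as an 11.8 kcal/mol barrier in electronic energy above the complex of the two partners at B3LYP-D3(BJ)/def2-SVP in the gas phase. Beside it stands a 15.0 kcal/mol barrier in electronic energy above the complex of the two partners at ωB97M-V/def2-TZVP//B3LYP-D3(BJ)/def2-SVP in the gas phase.

Now the atoms themselves, beyond the saddle point. What do C1-C2 and O3-C4 measure at the next stop on the path? 51% of the way along the stretch of the path in which the bonds change, the electronic energy at B3LYP-D3(BJ)/def2-SVP in the gas phase lies 7.4 kcal/mol above the complex of the two partners; C1-C2 measures 1.91 Å (bond order 0.60), O3-C4 measures 2.24 Å (0.36).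

A claim that a bond has formed needs checking. How do the atoms of C1-C2 and O3-C4 stand at the next stop? 98% of the way along that stretch, the energy lies at -26.2 kcal/mol; C1-C2 measures 1.55 Å (bond order 0.95), O3-C4 measures 1.64 Å (0.81). The point at 98% of that stretch is not the path's end: its energy stands 5.6 kcal/mol above the minimum at the product end of the path. The step comes to a -31.8 kcal/mol reaction energy in electronic energy between the minima at the two ends of the path at B3LYP-D3(BJ)/def2-SVP in the gas phase. With the geometries unchanged, a better level, ωB97M-V/def2-TZVP, gives this step a reaction energy of -41.0 kcal/mol.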